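What could the forecaster see? The two drawn molecules, the bonds that change, the method, the question. No computed number at all. I start from the same place.

The reactants are `C#[C:8][CH:3](C)[OH:2]` and `[CH2:6]=[NH:4]`. The products are `C[CH:3]=[O:2]` and `C#[C:8][CH2:6][NH2:4]`. I name the pair now: partner A is `C#[C:8][CH:3](C)[OH:2]`, which bears O2, C3, C8 and H2, and partner B is `[CH2:6]=[NH:4]`, which bears N4 and C6. Reading the labels, C6-C8 forms and N4-H2 forms. C8-C3 breaks and H2-O2 breaks. C3-O2 rises to a double bond. C6-N4 drops to a single bond. The reacting atoms C3, O2, H2, N4, C6 and C8 make a ring of six atoms at the transition state.

Now the forecast. The forecaster pictured one cyclic shift of electrons around that ring. It reasoned that the alkynyl carbon could carry some negative charge as it migrates. It thought the polarity of the imine would suit the direction of the transfer. The forecaster argued that a strong bond between two carbons would have to be given up. The forecaster judged the exchange of bonds to be mildly exothermic, which it thought would pull the barrier down somewhat. On the geometry, the new bond between the carbons was expected to be long and only partly made. The forecaster thought the hydroxyl bond would be clearly stretched yet unbroken, with the hydrogen expected roughly midway to nitrogen. The forecaster concluded that the saddle point should sit centrally on the path.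

I commit to that and open the calculation. Geometry comes before energy. For the new carbon-carbon contact, the optimised saddle point has a C6-C8 distance of 1.87 Å at the transition state. The forecast of 2.15 Å for C6-C8 came out 0.28 Å too long. I move to the hydrogen. On the oxygen side I find an H2-O2 distance of 1.33 Å. On that length, the forecast of 1.20 Å for H2-O2 came out 0.13 Å too short, which counts as a hit. The other two ring bonds complete the picture, with an N4-H2 distance of 1.15 Å and a C8-C3 distance of 1.66 Å. The structure is a true saddle point with a single imaginary frequency of 806i cm-1. In that mode, H2-O2 makes up 57% of the stretching of the four forming and breaking bonds in the imaginary mode.

Next, energy. A convention is needed: unless something else is named, an energy here is an electronic energy at ωB97M-V/def2-TZVP on geometries from B3LYP-D3(BJ)/def2-SVP in the gas phase, and a barrier is counted from the complex of the two partners. The step ends with a reaction energy of -7.1 kcal/mol in electronic energy between the minima at the two ends of the path at ωB97M-V/def2-TZVP//B3LYP-D3(BJ)/def2-SVP in the gas phase. What does each partner pay to reach the saddle point? The 60.6 kcal/mol of electronic energy to distort partner A, the 13.3 kcal/mol of electronic energy to distort partner B and the electronic interaction energy of -45.7 kcal/mol between them add up to the barrier of 28.2 kcal/mol in electronic energy above the separated molecules at B3LYP-D3(BJ)/def2-SVP in the gas phase. Then the number that was asked for. The climb comes out as a 48.9 kcal/mol barrier in electronic energy above the complex of the two partners at ωB97M-V/def2-TZVP//B3LYP-D3(BJ)/def2-SVP in the gas phase. The verdict at this number: the blind forecast of 34.0 kcal/mol for the barrier in electronic energy above the complex of the two partners at ωB97M-V/def2-TZVP//B3LYP-D3(BJ)/def2-SVP in the gas phase came out 14.9 kcal/mol too low.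

How far have the bonds come? One more convention: bond orders are Wiberg bond orders in the IAO basis and charges are IAO charges, at B3LYP-D3(BJ)/def2-SVP. I take the bonds one by one. C6-C8 stands at 50% of its change in bond order at the transition state. N4-H2 stands at 61% of its change in bond order, and H2-O2 stands at 62% of its change in bond order. C8-C3 stands at 25% of its change in bond order. Over the set, on average the four forming and breaking bonds stand at 49% of their change in bond order. Where does that place the saddle point on the path? The blind forecast that the transition state would be central holds: this is a central transition state.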